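`C[C@H:7]([C:8](CC#N)=[O:6])[Si:3](C)(C)C`

Si3-O6 is the bond to form and Si3-C7 is the bond to break, and both can be read off the reaction as drawn: `C[C@H:7]([C:8](CC#N)=[O:6])[Si:3](C)(C)C>>C/[CH:7]=[C:8](/CC#N)[O:6][Si:3](C)(C)C`. As drawn, from left to right, this step is a 1,3-shift of a silyl group from carbon to oxygen.

The reactant, `C[C@H:7]([C:8](=[O:6])CC#N)[Si:3](C)(C)C`, is a ketone that carries silicon on the carbon next to its carbonyl group. The carbonyl carbon is C8 and its oxygen is O6. C8 has two carbon neighbours: C7 on one side, and on the other a methylene group that ends in a cyano group. C7 is a stereocentre, and its four substituents are a hydrogen, a methyl group, C8 and Si3. Si3 carries three methyl groups, and all three stay on silicon in the drawn change. The cyanomethyl arm on C8 and the hydrogen and methyl group on C7 take no part in the bond changes.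

In the reactant O6 has no bond to silicon. Si3-C7 breaks and Si3-O6 forms. Two further bonds change order: C7-C8 rises to a double bond, and C8-O6 drops to a single bond.

The product, `C/[CH:7]=[C:8](/CC#N)[O:6][Si:3](C)(C)C`, is a silyl enol ether. New in it are the silicon-oxygen link at O6 and the double bond between C7 and C8; C7 now bears a hydrogen and a methyl group and is no longer a stereocentre, and C8 bears O6 and the cyanomethyl arm. As drawn, the methyl group on C7 and that arm lie trans across the double bond.

On geometries from B3LYP-D3(BJ)/def2-SVP throughout: electronic energies in the gas phase, with barriers from the reactant at its lowest located minimum. From B3LYP/def2-SVP to B3LYP-D3(BJ)/def2-SVP this step's barrier goes from 38.0 kcal/mol to 39.2 kcal/mol: by +1.2 kcal/mol. Of its class 118 steps are computed alike: for them that move has a median of +1.0 kcal/mol, and eight of ten lie between -0.1 kcal/mol and +1.7 kcal/mol: this step lies inside that span. In eight of ten or more of these steps the class's median, added to the barrier at B3LYP/def2-SVP, gave the barrier at B3LYP-D3(BJ)/def2-SVP to within 1.1 kcal/mol: on a next step of the class computed alike allow for that much. This step's own sum, 39.0 kcal/mol, misses its barrier at B3LYP-D3(BJ)/def2-SVP by 0.2 kcal/mol: within the allowance; without the median added the miss is 1.2 kcal/mol; this step is one of the 118 steps counted.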